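The bonds to be made and broken are named by the labels of the reaction `O=[C:4]1[CH2:1][CH:8]=[C:5](F)[C@@H:6](c2ccccc2)[O:7]1>>O=[C:4]=[O:7].F/[C:5]([CH:8]=[CH2:1])=[CH:6]\c1ccccc1`. As drawn, from left to right, this step is a retro-hetero-Diels-Alder loss of carbon dioxide from a 3,6-dihydro-2-pyranone to a diene.

The reactant `O=[C:4]1[CH2:1][CH:8]=[C:5](F)[C@@H:6](c2ccccc2)[O:7]1` is a six-membered ring of five carbons and one oxygen; going round it, the atoms run C4, C1, C8, C5, C6, O7 and back to C4. C4 is a carbonyl carbon: it carries an unlabelled oxygen outside the ring and is bonded within the ring to O7 and to C1. Two bonds break, C1-C4 and C6-O7. Both are ring bonds, and each joins the pair of C4 and O7 to the remaining four ring carbons, so the ring comes apart into two fragments. One fragment is C4 with O7 and the carbonyl oxygen, which is carbon dioxide `O=C=O`. The other is the open chain of C1, C8, C5 and C6, which is the diene `C=C/C(F)=C/c1ccccc1`.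

No bond forms between atoms that are unbonded in the reactant. The other four changes are changes of bond order. O7-C4 rises to a double bond, which gives carbon dioxide its two double bonds. C1-C8 rises to a double bond, and C5-C6 rises to a double bond. C8-C5, the double bond of the reactant, drops to a single bond.

The reacting atoms carry the following groups. C1 is a methylene group in the ring, bonded to the carbonyl carbon C4 and to C8, and it ends as the methylene end of the diene. C8 bears one hydrogen. C5 bears the fluorine, which stays on it, and in the diene this fluorine stands on an inner carbon of the chain. C6 bears the phenyl group and one hydrogen, and in the reactant it is also bonded to the ring oxygen O7. It is the one stereocentre drawn in the reactant. In the diene C6 is the outer carbon of the chain that carries the phenyl group.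

At B3LYP-D3(BJ)/def2-SVP in the gas phase: electronic energies, counted from the minimum at the reactant end of the path; a bond's progress is the share made of its change in Wiberg bond order between the path's two ends. 33.3 kcal/mol up to the saddle point, -6.8 kcal/mol from end to end of the path. The saddle point in numbers: C1-C4 1.69 Å (bond order 0.70) and C6-O7 2.21 Å (bond order 0.27). The 409 steps of its class, computed alike, have a median of 53% for how far the two breaking bonds have come at the saddle point, and eight of ten lie between 50% and 56%; here it is 49% on the mean: this step lies at the lower edge of that span, within a point of its end. Halved at the median of their reaction energies, -0.4 kcal/mol, these steps show a median of 53% at the saddle points of the half with the lower reaction energies and of 54% in the other half: within a point of each other: in this class the two halves do not part; this step is of the half with the lower reaction energies. Taken class by class, 87 classes computed alike: the classes' saddle points lie at a median of 27% in the third with the most downhill median reaction energies (-107.9 kcal/mol to -31.5 kcal/mol), 39% in the middle third, 51% in the third at the uphill end (-9.5 kcal/mol to +39.7 kcal/mol); this step's class, at -0.4 kcal/mol, belongs to the last third; for related steps textbooks know this direction, the more downhill the earlier the saddle point, as the Hammond postulate. Of every 100 steps of this step's class 0 have the bond in C1-C4's place further along at the saddle point, 100 the one in C6-O7's place, and in 0 the two are level or no call can be made; in this step C6-O7 is the further along. A next step of this step's class has 3 points to allow for around the class's median: eight of ten or more of its steps keep within that. With the geometries unchanged, a better level, ωB97M-V/def2-TZVP, gives this step a barrier of 41.0 kcal/mol.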